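`FC(F)(F)[C:6]#[N+:3][O-:5].CCS(=O)(=O)[C:9]#[N:8]>>CCS(=O)(=O)[c:9]1[o:5][n:3][c:6](C(F)(F)F)[n:8]1`

`[CH:6]#[N+:3][O-:5].CCS(=O)(=O)[C:9]#[N:8]>>CCS(=O)(=O)[c:9]1[o:5][n:3][cH:6][n:8]1`

One class holds both reactions shown: taken from left to right as drawn, either one is a 1,3-dipolar cycloaddition of a nitrile oxide to a cyano group.

The single change between the two structures is the group on C6: the trifluoromethyl member carries a trifluoromethyl group there, the hydrogen member a hydrogen atom. On the left-hand side of each reaction stand two molecules. One is the nitrile oxide, the chain C6, N3, O5, with a triple bond between C6 and N3, a formal positive charge on N3 and a formal negative charge on O5. The other is ethylsulfonyl cyanide, the same molecule in both members, with a triple bond between C9 and N8 and the ethylsulfonyl group on C9. On the right-hand side stands one molecule, a five-membered ring running C9, O5, N3, C6, N8 and back to C9. It has two bonds that the left-hand side lacks: C6-N8 forms and O5-C9 forms. Gone are the two triple bonds, with C6 and N3, and C9 and N8, each joined by a ring bond, and gone are the formal charges. The changed group sits directly on C6 on both sides: C6 is an atom whose bonds change, at the end of the nitrile oxide on the left and in the ring, between N3 and N8, on the right.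

Right-hand side less left-hand side, taken between the separate, relaxed molecules of the two sides: that is either member's reaction energy; the reaction energies compared come from the single level B3LYP-D3(BJ)/def2-SVP, for the gas phase; reaction energies are ranked with their signs, the more negative being the lower, and not ranked at 1.0 kcal/mol or less apart; neither kind of energy has structures of its own: structures and harmonic frequencies are those of B3LYP-D3(BJ)/def2-SVP; in the free energies the temperature is 298.15 K and each molecule is an ideal gas at 1 atm; a product that is one molecule has less free motion than the two reactants had, and only the free energy counts that loss of entropy.

The reaction energies in electronic energy are -59.8 kcal/mol (the trifluoromethyl member) and -58.1 kcal/mol (the hydrogen member); the two differ by 1.7 kcal/mol, with the trifluoromethyl member the lower.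

In free energy the reaction energy of the trifluoromethyl member is -41.8 kcal/mol and that of the hydrogen member -41.2 kcal/mol: a difference of 0.6 kcal/mol, too close to call.

The difference, the hydrogen member's reaction energy less the trifluoromethyl member's, is what a formal exchange would cost or give: the hydrogen member's reaction forwards together with the trifluoromethyl member's backwards.

The shifts from electronic energy to free energy are +18.0 kcal/mol (the trifluoromethyl member) and +16.9 kcal/mol (the hydrogen member); the difference between the two changes by 1.1 kcal/mol, from +1.7 kcal/mol to +0.6 kcal/mol.

The count for this class covers 60 pairs built from 45 reactions: 0.5 kcal/mol is the median size of a difference's change, 17.7 kcal/mol that of a reaction energy's shift; in eight pairs out of ten the change is 1.3 kcal/mol or less; ranking is possible in electronic energy for 39 pairs: in free energy the ranking comes out the same in 31, opposite in none, too close to call in 8; this pair was itself counted for the class.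

If a further pair from the class is to be judged, the difference in electronic energy serves as the estimate in free energy, to within 1.3 kcal/mol eight times out of ten; the ranking is kept in 31 of 39 ranked pairs; one reaction energy alone shifts by 17.7 kcal/mol in the median, at least double the 0.5 kcal/mol of a difference; what is measured is the change of the kind of energy, not the error of the harmonic treatment.

This pair's own difference changes by 1.1 kcal/mol between the two settings, within the rule's 1.3 kcal/mol; the ranking that can be given in electronic energy, with the trifluoromethyl member lower, is too close to call in free energy.

How often such an estimate holds was counted on some computed cases of the class; for further cases it may hold less often.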